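`[O:8]([c:6]1cc(c[cH:2][c:10]1-[n:7]1[c:3]([nH]c2ccc[n:1][c:5]12)=[O:4])OC)C`

A benzene ring and a fused bicyclic system are joined by the bond N7-C10, which runs from a ring nitrogen to a ring carbon, and the rings share no other link. The fused system consists of a five-membered cyclic urea sharing an edge with a pyridine ring, whose nitrogen N1 is bonded to C5. The molecule is `[O:8]([c:6]1cc(c[cH:2][c:10]1-[n:7]1[c:3]([nH]c2ccc[n:1][c:5]12)=[O:4])OC)C`. Both energies and geometries are those of a neural network potential, OrbMol v2. The benzene ring carries methoxy groups on C6 and on the carbon opposite C10. The urea carbon C3 carries O4 and is bonded to N7, as is C5, and the remaining nitrogen of the urea bears a hydrogen. The motion is the passage of two joined aromatic rings through a common plane. Next to the axis, C6 bears a methoxy group, C2 bears a hydrogen, C5 belongs to a fused ring and C3 bears a carbonyl oxygen. In the flat form C5 lines up with C2, and C3 with C6. A second flat form, C5 beside C6, was left out. What happens to the ring planes and to the bond N7-C10 along the way? How near do N1 and H2 come where C5 meets C2, and how near do O4 and O8 come on the other side? What energy does the passage cost? At the saddle point the angle between the two ring planes comes to 1°; it is about 75° at the start and about 75° at the end. At the transition state the torsion C5-N7-C10-C6 comes to 180°. N7-C10 goes from 1.42 Å at the start to 1.46 Å at the transition state and to 1.42 Å at the end. The angle N7-C10-C6 is 119° at the start, 126° at the saddle point and 119° at the end. At the saddle point, where C5 meets C2, N1···H2 is down to 1.97 Å. Where C3 passes C6, the nearest approach is O4···O8 at 2.47 Å. The potential stands in for ωB97M-V in def2-TZVPD. The energies follow the same path, from the start over the saddle point to the end. Barriers start from the starting minimum, as gas-phase electronic energy, unless noted. The passage requires a climb of 18.4 kcal/mol in electronic energy to the saddle point. The barrier comes from a single starting conformer. The same step carries 19.0 kcal/mol as the free energy of activation at 298 K (low modes after Grimme). The end minus the start comes to 0.1 kcal/mol in electronic energy, and the two count as level. In free energy at 298 K, end minus start is 0.1 kcal/mol.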